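One bond to make and one to break: in `c1c2c([nH]n1)[n:2]cnc2Nc1ccc(cc1)OC.[CH2:4]([Br:7])C=C>>O(C)c1ccc(Nc2c3c([nH]nc3)[n+:2](cn2)[CH2:4]C=C)cc1.[Br-:7]`, N2-C4 forms and C4-Br7 breaks. The step is a halide displacement at carbon by the ring nitrogen of a pyridine-type heteroarene. N2 is a ring nitrogen of the six-membered ring of the substrate, and C4 is the methylene carbon of the allyl bromide, the one that carries Br7. In the product N2 bears a formal positive charge and is bonded to C4, while Br7 stands alone as bromide. So two neutral molecules on the left give a pair of ions on the right.

A chemist reading the result wants one number for this step and meets several. How high is the barrier? In which kind of energy, and counted from what? For what comes next, gas-phase electronic energy is meant, measured from the separate molecules, save where noted. Behind energies and structures stands OrbMol v2, a neural network potential. For the saddle point of this step, the calculation returns a barrier that comes to 29.2 kcal/mol in electronic energy above the separate molecules. The path started from a single starting conformer.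

That figure is bare electronic energy. What does the same saddle point look like in free energy? In the treatment after Grimme, each vibration's entropy lies between that of a harmonic oscillator and that of a free rotor, the softer the vibration the closer to the rotor, while zero-point energy and enthalpy stay harmonic. The same saddle point, in that treatment, carries a barrier that comes to 42.8 kcal/mol in free energy (1 atm, 298 K, Grimme's treatment of low modes) above the isolated molecules. Free energy in place of electronic energy lifts the barrier counted from the separated molecules by 13.6 kcal/mol.

From where is the barrier counted? Up to here the two molecules have stood apart. They can also be taken together, as the one minimum they form on the reactant side. Read that way, the saddle point shows a barrier that comes to 34.5 kcal/mol in electronic energy above the complex of both partners. The electronic barrier is 5.3 kcal/mol higher from the complex of both partners than from the isolated molecules. The free-energy reading shows a barrier that comes to 35.0 kcal/mol in free energy above the complex of the two partners. The potential imitates ωB97M-V/def2-TZVPD.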